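Student: How close can someone get to the barrier and the transition state of this reaction from the structures alone?

Tutor: Let us begin with what the forecaster could see. It had the structures, the list of bonds that change, the level, the medium and the question. What the calculation found stayed hidden from it. You can stand in the same place, so here is the reaction as drawn: `Clc1ccccc1[C:8]([CH:7]=[C:1]=[O:6])=[O:3].[CH:10]#[CH:4]>>Clc1ccccc1-[c:8]1[cH:7][c:1](=[O:6])[cH:4][cH:10][o:3]1`.

The step drawn here, read from left to right, is a [4+2] cycloaddition of an alpha-oxoketene with an alkyne to a 4H-pyran-4-one.

Partner A is `[O:6]=[C:1]=[CH:7][C:8](=[O:3])c1ccccc1Cl`, which bears C1, O3, O6, C7 and C8, and partner B is `[CH:10]#[CH:4]`, which bears C4 and C10.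

Now read the drawing slowly. In partner A, C8 carries the chlorinated benzene ring, holds O3 by a double bond and is joined to C7. C7 is double-bonded to C1, and C1 is double-bonded to O6. In partner B, a triple bond joins C4 and C10. The product has a six-membered ring. Two bonds form, O3-C10 and C1-C4. As drawn, C8-C7 rises to a double bond, while O3-C8 and C7-C1 drop to single bonds. C10-C4 drops to a double bond.

From this drawing the forecaster reasoned forward. It reasoned that C1 should be strongly electrophilic and should make the most advanced contact with the alkyne. The forecaster thought that O3 would be a poor nucleophile toward an alkyne carbon with no activating group. It expected C1-C4 to be fairly short at the saddle point and O3-C10 to be still long. The forecaster judged that partner A should be reactive at C1 and that partner B should be an unreactive partner. It argued that counting from the complex should spare part of the entropic cost of bringing two molecules together. The forecaster judged that these effects would balance in one figure for the barrier. It concluded that one bond well advanced and the other barely begun would average to a central transition state.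

Now we can go through the calculation, one item at a time, beginning with the saddle point. It carries a single imaginary frequency of 474i cm-1, and along the path the bonds change in one stage.

Take the oxygen end of the new ring. The optimised structure has an O3-C10 distance of 2.18 Å at the transition state. The forecast of 2.60 Å for O3-C10 came out 0.42 Å too long.

Move across to the carbon end, where the calculation finds a C1-C4 distance of 2.08 Å. The forecast of 2.15 Å for C1-C4 came out 0.07 Å too long, which counts as a hit.

For comparison, the path offers an O3-C10 distance of 1.35 Å at the product end of the path and a C1-C4 distance of 1.47 Å.

Lengths are one measure of progress, and electron sharing is another. Here, bond orders are Wiberg bond orders in the IAO basis, at B3LYP-D3(BJ)/def2-SVP. The structure carries a bond order of 0.20 for O3-C10 at the transition state and a bond order of 0.33 for C1-C4. Within partner A it holds a bond order of 1.24 for C8-C7, a bond order of 1.57 for O3-C8 and a bond order of 1.42 for C7-C1. The remaining two bonds on our list stand at a bond order of 2.54 for C10-C4 and a bond order of 1.96 for O6-C1.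

Put those values on a scale from one end of the path to the other. O3-C10 stands at 17% of its change in bond order, and C1-C4 stands at 31% of its change in bond order. The two forming bonds have made 24% of their change in bond order on average. The blind forecast that the transition state would be central does not hold: the transition state is early.

Now let us look at the orbitals of the two partners. Partner A has the HOMO of partner A at -7.1 eV at B3LYP-D3(BJ)/def2-SVP and the LUMO of partner A at -1.9 eV at B3LYP-D3(BJ)/def2-SVP. Partner B has the HOMO of partner B at -8.0 eV at B3LYP-D3(BJ)/def2-SVP and the LUMO of partner B at 1.0 eV at B3LYP-D3(BJ)/def2-SVP. Pairing them across the two molecules, the gap from the HOMO of partner A to the LUMO of partner B at B3LYP-D3(BJ)/def2-SVP, 8.1 eV, is larger than the gap from the HOMO of partner B to the LUMO of partner A at B3LYP-D3(BJ)/def2-SVP, 6.0 eV.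

That brings us to the energies. For these, energies are given in free energy (low modes after Grimme, 1 atm) at ωB97M-V/def2-TZVP//B3LYP-D3(BJ)/def2-SVP in the gas phase, unless something else is named, and a barrier is counted from the complex of the two partners.

Reaching the saddle point means bending both molecules out of their relaxed shapes. On that cost, the electronic distortion energy of partner A at B3LYP-D3(BJ)/def2-SVP in the gas phase, 15.9 kcal/mol, is larger than that of partner B, 8.0 kcal/mol.

Over the whole step the calculation gives a reaction energy in free energy (low modes after Grimme, 1 atm) between the minima at the two ends of the path at ωB97M-V/def2-TZVP//B3LYP-D3(BJ)/def2-SVP in the gas phase that comes to -45.5 kcal/mol.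

Your question ends with the height of the climb from the complex, and several levels can be set side by side on it. With the saddle point and the minima on both sides kept as optimised at B3LYP-D3(BJ)/def2-SVP, the barrier in free energy (low modes after Grimme, 1 atm) above the complex of the two partners in the gas phase comes to 22.7 kcal/mol at B3LYP-D3(BJ)/def2-SVP, 23.2 kcal/mol at B3LYP/6-31G(d), 28.6 kcal/mol at M06-2X/def2-TZVP, 28.3 kcal/mol at ωB97X-D/6-311+G(d,p) and 28.3 kcal/mol at ωB97M-V/def2-TZVP. The blind forecast of 27.0 kcal/mol for the barrier in free energy (low modes after Grimme, 1 atm) above the complex of the two partners at ωB97M-V/def2-TZVP//B3LYP-D3(BJ)/def2-SVP in the gas phase came out 1.3 kcal/mol too low, which counts as a hit.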